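Notes to self on this one. The forecaster had the structures, the bonds that change, the level, the medium and the question, and it had no number of any kind from the calculation. What it looked at: `[CH:2]#[N+:4][NH-:5].COC(=O)c1ccc([C:6]#[CH:1])cc1>>COC(=O)c1ccc(-[c:6]2[cH:2][n:4][nH:5][cH:1]2)cc1`. The step drawn here, read from left to right, is a 1,3-dipolar cycloaddition of a nitrile imine to an alkyne. For naming, partner A is `[CH:2]#[N+:4][NH-:5]`, which bears C2, N4 and N5, and partner B is `[CH:1]#[C:6]c1ccc(C(=O)OC)cc1`, which bears C1 and C6.

Reading the drawing: in partner A, C2 carries one hydrogen and is triple-bonded to N4, which bears the formal plus charge. N5 sits on N4 and bears the formal minus charge and one hydrogen. In partner B, C1 is the terminal alkyne carbon with its hydrogen, and C6 is attached to the aryl ring, with the ester group para on that ring. C2-C6 and N5-C1 form, and they close a five-membered ring of C2, N4, N5, C1 and C6.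

Now the forecaster's line of thought. The forecaster thought the nitrile imine a very reactive dipole. The ester group should pull electron density out of the triple bond and should lower the acceptor orbital of the alkyne. The forecaster concluded that the climb from the complex should be an easy one. Two new sigma bonds forming in a single transition state should make the step strongly exothermic, and that should place the saddle point early with both new bonds still long. The forecaster reasoned that conjugation to the ester would make C1 the more electrophilic carbon. It also expected C1 to be the easier carbon to reach, with C6 held back by the aryl group. So N5-C1 should be the shorter forming bond at the saddle point, and C2-C6 should be the longer one.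

Now the calculation. Unless something else is named, barriers are counted from the complex of the two partners and given in electronic energy, in the gas phase, at ωB97M-V/def2-TZVP//B3LYP-D3(BJ)/def2-SVP. End to end, the path has a -107.5 kcal/mol reaction energy in electronic energy between the minima at the two ends of the path at ωB97M-V/def2-TZVP//B3LYP-D3(BJ)/def2-SVP in the gas phase. A second figure worth noting is a barrier that comes to 6.7 kcal/mol in electronic energy above the separated molecules at B3LYP-D3(BJ)/def2-SVP in the gas phase. The barrier to remember is a barrier that comes to 12.7 kcal/mol in electronic energy above the complex of the two partners at ωB97M-V/def2-TZVP//B3LYP-D3(BJ)/def2-SVP in the gas phase. The blind forecast of 13.0 kcal/mol for the barrier in electronic energy above the complex of the two partners at ωB97M-V/def2-TZVP//B3LYP-D3(BJ)/def2-SVP in the gas phase proved 0.3 kcal/mol too high, which counts as a hit. The saddle point has a single imaginary frequency of 406i cm-1, and the path has a single stage. On the cost of reaching it, the electronic distortion energy of partner B at B3LYP-D3(BJ)/def2-SVP in the gas phase, 6.6 kcal/mol, is smaller than that of partner A, 10.7 kcal/mol. Set against that stands an electronic interaction energy of -10.5 kcal/mol between the two distorted partners at the transition state at B3LYP-D3(BJ)/def2-SVP in the gas phase.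

Next, the geometry of the forming bonds. The optimised saddle point has a C2-C6 distance of 2.36 Å at the transition state, and the forecast of 2.40 Å for C2-C6 proved 0.04 Å too long, which counts as a hit. On the nitrogen side the structure has an N5-C1 distance of 2.34 Å; the forecast of 2.18 Å for N5-C1 proved 0.16 Å too short. For scale, the finished ring has a C2-C6 distance of 1.43 Å at the product end of the path and an N5-C1 distance of 1.36 Å.

How far have the bonds come? The bond orders are of Wiberg's kind, in the IAO basis and the charges are IAO charges, at B3LYP-D3(BJ)/def2-SVP. The forming bonds carry a C2-C6 bond order of 0.22 at the transition state and an N5-C1 bond order of 0.23. The other three ring bonds carry an N4-N5 bond order of 1.49, a C2-N4 bond order of 2.15 and a C6-C1 bond order of 2.57. In terms of progress, the two forming bonds have made 17% of their change in bond order on average. C2-C6 and N5-C1 are about equally far along at the transition state, with a synchronicity of 1.00 at the transition state.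

Last item, the look of the saddle point. The blind forecast that the transition state would be early holds: the saddle point is early.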